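We begin at the reactant end of the path, with every bond as drawn, and we write the whole step across the board: `[BH3-:1][NH3+:7].Clc1ccc(C[CH:8]=[O:3])cc1>>[BH2:1][NH2:7].Clc1ccc(C[CH2:8][OH:3])cc1`

The step drawn here, read from left to right, is a transfer of two hydrogens from an amine borane to a carbonyl group.

Take the left partner. Boron B1 and nitrogen N7 are joined, boron carries a formal negative charge, nitrogen carries a formal positive one, and each atom holds three hydrogens. Of these six, two will move: H1 on B1 and H7 on N7. The right partner ends in a carbonyl group: C8 is doubly bonded to O3, and C8 also carries one hydrogen and a methylene group. That methylene group leads on to a benzene ring, with chlorine at the para position. The ring and the chlorine stand on no list of changing bonds.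

Now we compare the two sides and mark the changes. H7-N7 breaks and B1-H1 breaks. H7-O3 forms and H1-C8 forms. C8-O3 drops to a single bond. The bookkeeping is plain: the left partner gives up two hydrogens and the right partner takes up two, with H7 going to oxygen and H1 going to carbon. B1 stays bonded to N7, and C8 stays bonded to O3. On the right of the arrow stand `BN` and the alcohol `OCCc1ccc(Cl)cc1`.

Each hydrogen gives us two bonds to watch, the one it leaves and the one it enters. Three things stand open. Where on the path does the transition state lie? How high is it? And do the bonds change together or one after the other?

We fix our terms. Barriers are counted from the complex of the two partners; unless something else is named they are given in electronic energy, in the gas phase, at B3LYP-D3(BJ)/def2-SVP. For the state of each bond, bond orders are Wiberg bond orders in the IAO basis.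

Now we put four distances on the board: each of the two hydrogens against the atom that holds it and the atom that is to receive it. 3% into the stretch of the path in which the bonds change, the electronic energy at B3LYP-D3(BJ)/def2-SVP in the gas phase stands at 2.9 kcal/mol above the complex of the two partners; H7-O3 is 1.75 Å long (bond order 0.08), H1-C8 is 2.01 Å long (0.07), H7-N7 is 1.04 Å long (0.82), B1-H1 is 1.23 Å long (0.89).

Next we turn to the saddle point itself. The transition state lies at 44% of the stretch of the path in which the bonds change, and judged by how far the bond changes have come, the transition state is early. The climb to that transition state comes out as a 9.1 kcal/mol barrier in electronic energy above the complex of the two partners at B3LYP-D3(BJ)/def2-SVP in the gas phase, and beside it stands a 13.3 kcal/mol barrier in electronic energy above the complex of the two partners at ωB97M-V/def2-TZVP//B3LYP-D3(BJ)/def2-SVP in the gas phase.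

How do the four bonds stand against one another at that saddle point? We take the two bonds of H1 as one pair and the two bonds of H7 as the other, then compare across the pairs. B1-H1 and H1-C8 are about equally far along at the transition state, and H7-O3 and H7-N7 are about equally far along at the transition state. Setting the two hydrogens against each other, H1-C8 is further along than H7-O3 at the transition state.

We go on along the path beyond the saddle point and write the same four distances, with their bond orders, under the ones we already have. 49% into the stretch of the path in which the bonds change, the electronic energy at B3LYP-D3(BJ)/def2-SVP in the gas phase stands at 8.4 kcal/mol above the complex of the two partners; H7-O3 is 1.28 Å long (bond order 0.38), H1-C8 is 1.29 Å long (0.54), H7-N7 is 1.22 Å long (0.51), B1-H1 is 1.44 Å long (0.40). At 49% of that stretch the path is not yet at its end: the energy there lies 26.8 kcal/mol above the minimum at the product end of the path. The calculation gives a reaction energy of -18.4 kcal/mol in electronic energy between the minima at the two ends of the path at B3LYP-D3(BJ)/def2-SVP in the gas phase.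

So do the bonds change together or one after the other? Along the path the bonds change in one stage. For the two bonds of H1, B1-H1 is half changed at 45% of the stretch of the path in which the bonds change, and H1-C8 is half changed at 46% of that stretch. For the two bonds of H7, H7-N7 is half changed at 51% of that stretch, and H7-O3 is half changed at 51% of that stretch.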